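In `N[O:1][C:9](=[O:8])/[C:7](N)=[CH:4]\N>>N[O:1][CH:4](N)[C:7](N)=[C:9]=[O:8]`, the bond to be made is C4-O1 and the bond to be broken is C9-O1. What changes in this step is this: a carbon-oxygen bond forms, a carbon-oxygen bond breaks, a carbon-carbon single bond becomes a double bond and a carbon-carbon double bond becomes a single bond; the class of this step holds steps that start from one molecule, taken from two public data sets and computed anew, that share one pattern of such changes with it. Of a structure only the changing bonds, and which of them have an atom in common, decide on membership; 10 non-hydrogen atoms is the largest member's size. The reactant is an open-chain ester whose single-bonded oxygen O1 carries an amino group on its other side. The carbonyl carbon C9 bears O8 and O1 and is joined by a single bond to C7. C7 carries an amino group of its own and is joined by a double bond to C4, which carries a further amino group and one hydrogen. Across that double bond the amino group on C4 stands cis to C9. O1 and C4 are separated by two carbons, C9 and C7, in the chain of the reactant. In the step, C7-C4 drops to a single bond and C9-C7 rises to a double bond. At the saddle point O1, C9, C7 and C4 form a ring of four atoms, with O8 outside it. The product is a ketene, with C9 doubly bonded to C7 and to O8. C4 is now a saturated carbon bearing hydrogen, an amino group and O1, which makes up an aminooxy substituent. Counted from the minimum at the reactant end of the path: electronic energies, gas phase, geometries from B3LYP-D3(BJ)/def2-SVP throughout. Between B3LYP-D3(BJ)/def2-SVP and ωB97M-V/def2-TZVP this step's barrier moves by -0.7 kcal/mol: from 51.8 kcal/mol to 51.1 kcal/mol. Of its class 302 steps are computed alike: for them that move has a median of +0.7 kcal/mol, and eight of ten lie between -1.5 kcal/mol and +4.4 kcal/mol: this step lies inside that span. Here the allowance outweighs the class's median move, +0.7 kcal/mol; what carries over to a next step computed alike is the barrier at B3LYP-D3(BJ)/def2-SVP plus the class's median, with an allowance of 3.7 kcal/mol, as an estimate of the barrier at ωB97M-V/def2-TZVP: eight of ten or more of the counted steps lay inside. If nothing is added, this step's barrier at B3LYP-D3(BJ)/def2-SVP is 0.7 kcal/mol off the one at ωB97M-V/def2-TZVP; adding the median gives 52.5 kcal/mol and leaves 1.4 kcal/mol: within the allowance; here the barrier at B3LYP-D3(BJ)/def2-SVP taken as it is lies nearer than the sum. This step is one of the 302 steps counted.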